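`CC(C)(C)[C@@H:4]1[CH:5]=[CH:3][CH2:8][S:2]1(=O)=O>>CC(C)(C)/[CH:4]=[CH:5]/[CH:3]=[CH2:8].O=[S:2]=O`

`O=C(C(F)(F)F)[C@H:4]1[CH:5]=[CH:3][CH2:8][S:2]1(=O)=O>>O=C(C(F)(F)F)/[CH:4]=[CH:5]/[CH:3]=[CH2:8].O=[S:2]=O`

As drawn, from left to right, either reaction is a cheletropic loss of sulfur dioxide from a 3-sulfolene to a diene.

The two structures differ in one group, the one on C4: the tert-butyl member carries a tert-butyl group there, and the trifluoroacetyl member a trifluoroacetyl group, bonded to C4 through its carbonyl carbon, which also bears a trifluoromethyl group. Each reactant is a five-membered ring of one sulfur atom and four carbon atoms. S2 carries two oxygen atoms and is bonded to C4 and to C8; C4 bears the varied group and one hydrogen; C5 and C3 are joined by the ring's double bond; C8 is a methylene carbon. The same bonds change in both members. C4-S2 breaks and C8-S2 breaks, so the ring opens. No bond forms between atoms that were unbonded. C4-C5 rises to a double bond, C3-C8 rises to a double bond, and C5-C3 drops to a single bond. The varied group stands directly on a reacting atom: C4 loses its bond to S2 and keeps the group. The products of each reaction are sulfur dioxide, made up of S2 and its two oxygen atoms, and an open-chain diene with C4, C5, C3 and C8 in a row, the group on the terminal carbon C4 and a methylene end at C8.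

Both media use one set of geometries, optimised in the gas phase; a gap is called only where it is larger than 1.0 kcal/mol; electronic energy and the level B3LYP-D3(BJ)/def2-SVP apply to every barrier here; a barrier means, for both members, the height above the reactant at its lowest located minimum.

The barriers in the gas phase are 18.3 kcal/mol for the tert-butyl member and 15.3 kcal/mol for the trifluoroacetyl member: the trifluoroacetyl member has the lower barrier, by 3.0 kcal/mol.

The tert-butyl member comes to a barrier of 19.1 kcal/mol in a conductor-like polarizable continuum model of acetonitrile, the trifluoroacetyl member to one of 15.6 kcal/mol: the trifluoroacetyl member has the lower barrier, by 3.5 kcal/mol.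

Between the gas phase and the conductor-like model of acetonitrile the two barriers move by +0.8 kcal/mol (the tert-butyl member) and +0.3 kcal/mol (the trifluoroacetyl member): the gap (the trifluoroacetyl member's barrier less the tert-butyl member's) goes from -3.0 kcal/mol to -3.5 kcal/mol and so moves by 0.5 kcal/mol.

For the 397 pairs counted in this class, which 293 reactions make up, barriers move by 0.9 kcal/mol in the median, gaps by 0.7 kcal/mol, each taken without its sign; in eight of ten pairs the gap moves by 1.5 kcal/mol at most; counted over the 225 pairs whose gap is called in the gas phase: the same order in the conductor-like model of acetonitrile in 173, the other order in 1, too close to call in 51; this pair is among those counted.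

Where a further pair of the class comes in, take the gap in the gas phase as the estimate of the gap in the conductor-like model of acetonitrile, usually to within 1.5 kcal/mol; the barriers themselves move somewhat further: 0.9 kcal/mol in the median against 0.7 kcal/mol, less than twice as far; these numbers are on the change of medium alone, not on how true the continuum model is.

The gap of this pair moves by 0.5 kcal/mol, which lies within the 1.5 kcal/mol that covers eight cases of ten; the trifluoroacetyl member has the lower barrier in the gas phase and in the conductor-like model of acetonitrile alike: the order holds.

How often such an estimate holds was counted on some computed cases of the class; for further cases it may hold less often.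

With the geometries unchanged, a better level, ωB97M-V/def2-TZVP, gives gas-phase barriers of 31.0 kcal/mol for the tert-butyl member and 29.1 kcal/mol for the trifluoroacetyl member.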